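Student: If I put a methyl group on the carbon that leaves as the aldehyde, what does that do to this rearrangement?

Tutor: Read the drawn structures before anything else. The hydrogen member is `[H]/N=[C:2](/N)[CH2:1][O:3][C:8](C)=O`, and its whole step is `[H]/N=[C:2](/N)[CH2:1][O:3][C:8](C)=O>>[O:3]=[CH2:1].[H]/N=[C:2](/N)[C:8](C)=O`. C1 is bonded to the amidine carbon C2 and to the ester oxygen O3, and O3 is bonded to the acetyl carbon C8. Between reactant and products, C1-C2 breaks, C8-O3 breaks and C8-C2 forms, while C1-O3 rises to a double bond. The reacting atoms form a ring of four atoms at the transition state. The methyl member is `[H]/N=[C:2](/N)[CH:1](C)[O:3][C:8](C)=O`. The new group sits on C1 itself, an atom that gives up one bond and keeps its oxygen.

What is open? How high is each barrier? Which of the two breaking bonds responds to the group on C1, and does the forming bond respond at all?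

For the energies, the level is B3LYP-D3/TZVP in the gas phase and the energies are given in electronic energy, unless something else is named; a barrier is counted from the reactant as the data set optimised it on its own. The energies are the RGD1 data set's own, at B3LYP-D3/TZVP; the set assigned each saddle point to its reaction with a trained classifier and reports no path followed from any of them at a DFT level; bond orders and charges are ours, at B3LYP-D3(BJ)/def2-SVP on the data set's geometries. In the calculation, going from the hydrogen member to the methyl member lowers the barrier in electronic energy at B3LYP-D3/TZVP in the gas phase (above the reactant as the data set optimised it on its own) by 4.9 kcal/mol, from 85.2 kcal/mol to 80.3 kcal/mol.

Now the two saddle points, side by side. For everything said about how far a bond has changed, the bond orders are of Wiberg's kind, in the IAO basis, at B3LYP-D3(BJ)/def2-SVP on the data set's geometries. The bond at the substituted carbon is C1-C2, and for it C1-C2 at the transition state of the methyl member, 2.12 Å, is longer than that bond at the transition state of the hydrogen member, 2.02 Å. On its share of change: C1-C2 has made 58% of its change in bond order at the transition state of the hydrogen member, and C1-C2 has made 63% of its change in bond order at the transition state of the methyl member.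

The other bond that breaks is C8-O3, one atom away from C1. Here C8-O3 at the transition state of the hydrogen member, 1.91 Å, is longer than that bond at the transition state of the methyl member, 1.79 Å, and the share of its change in bond order that C8-O3 has made at the transition state of the hydrogen member, 67%, is larger than that at the transition state of the methyl member, 59%.

That leaves the bond that forms, for which the two members are about the same in the C8-C2 distance and the share of its change in bond order that C8-C2 has made, all at the transition state. Within the hydrogen member, C1-C2 is further along than C8-C2 at the transition state of the hydrogen member, and C8-O3 is further along than C8-C2 at the transition state of the hydrogen member. Turning to the other one: at the transition state of the methyl member, C1-C2 is further along than C8-C2, and at the transition state of the methyl member, C8-C2 is less advanced than C8-O3. As to position, the transition state is central in both members.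

For the products, the reaction energy in electronic energy at B3LYP-D3/TZVP in the gas phase (between the molecules of the two sides, each as the data set optimised it on its own) for the hydrogen member, 28.3 kcal/mol, is higher than that for the methyl member, 22.1 kcal/mol.

Which distance at the transition state goes with the barrier in this pair?

In this pair the lower barrier in electronic energy at B3LYP-D3/TZVP in the gas phase goes with the longer C1-C2 distance at the transition state.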